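`C[C:9](C)=[N+:4](C1CC1)[BH3-:1]>>C[CH:9](C)[N:4](C1CC1)[BH2:1]`

`C[C:9](C)=[N+:4](Cc1ccccc1)[BH3-:1]>>C[CH:9](C)[N:4](Cc1ccccc1)[BH2:1]`

Each of the two reactions drawn here, read from left to right, is a hydride shift from boron to carbon in the Lewis adduct of a borane and an imine.

The two structures differ in one group, the substituent on N4: a cyclopropyl group in the cyclopropyl member, a benzyl group in the benzyl member. The cyclopropyl group is a three-membered carbon ring bound through one of its ring carbons. The benzyl group is a phenyl ring bound through a methylene unit. In each reactant, C9 carries two methyl groups and a double bond to N4, and N4 also carries B1, which holds three hydrogens, H1 among them. As drawn, N4 bears a formal positive charge and B1 a formal negative charge. In both members, H1-C9 forms and B1-H1 breaks. C9-N4 drops to a single bond, and B1-N4 is drawn as a single bond on both sides. The varied group stands on N4, an end of C9-N4, one bond from C9 and one bond from B1, the two atoms between which H1 shifts. Each product is a neutral molecule without formal charges: N4 carries the varied group, an isopropyl group built from C9 with its two methyl groups and the former H1, and B1 with its two remaining hydrogens.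

Two barriers that lie 1.0 kcal/mol or less apart count as too close to call; both kinds of energy rest on the geometries computed at B3LYP-D3(BJ)/def2-SVP, and the harmonic frequencies are computed there too; the level and the medium stay the same throughout: B3LYP-D3(BJ)/def2-SVP, in the gas phase; both members' barriers are counted from the reactant at its lowest located minimum; zero-point-corrected means that the zero-point energy of the harmonic vibrations is added to the electronic energy.

In electronic energy, the cyclopropyl member has a barrier of 25.4 kcal/mol and the benzyl member one of 27.2 kcal/mol; the gap is 1.8 kcal/mol, and the lower barrier is the cyclopropyl member's.

The cyclopropyl member comes to a barrier of 24.3 kcal/mol in the zero-point-corrected energy, the benzyl member to one of 26.1 kcal/mol: the two lie 1.8 kcal/mol apart, and the cyclopropyl member has the lower barrier.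

With the change of the kind of energy the cyclopropyl member's barrier moves by -1.1 kcal/mol and the benzyl member's by -1.1 kcal/mol: taken as the benzyl member's barrier less the cyclopropyl member's, the gap is +1.8 kcal/mol before the change and after, the same to the tenth.

Taking the counted pairs of the class together, 115 pairs of 80 reactions, the sizes of the moves have these medians: 1.3 kcal/mol for a barrier, 0.3 kcal/mol for a gap; for eight of ten gaps the move is 0.4 kcal/mol or less; the order that is called in electronic energy, in 75 pairs, stands in the zero-point-corrected energy in 72, is turned round in none and is too close to call in 3; this pair is one of those counted.

As for a further pair of this class, what the gap is in electronic energy serves as the estimate in the zero-point-corrected energy, and eight of ten stay within 0.4 kcal/mol of that; a barrier by itself moves by 1.3 kcal/mol in the median, at least twice as far as a gap (0.3 kcal/mol); these numbers leave aside how near the harmonic treatment comes to the truth.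

This pair's own move of the gap, 0.0 kcal/mol, lies within the 0.4 kcal/mol that covers eight cases of ten; and the order stands: the lower barrier is the cyclopropyl member's in electronic energy and in the zero-point-corrected energy.

How often such an estimate holds was counted on some computed cases of the class; for further cases it may hold less often.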